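Which number is really "the barrier" for this step, when one saddle point seems to carry so many values?

Good question, and we will take it slowly, starting from the drawing: `O=C1CC[N+:9](=[CH2:8])[N-:7]1.CC(=O)O[CH:2]=[CH2:5]>>CC(=O)O[C@H:2]1[CH2:8][N:9]2CCC(=O)[N:7]2[CH2:5]1`. In the ring molecule, N7 carries the negative charge and is bonded to the carbonyl carbon of the ring. N7 is also bonded to N9, which carries the positive charge and holds C8, a methylene end, through a double bond. In the alkene, C2 bears the acetoxy group, and C5 is a methylene end joined to C2 by a double bond. Across the arrow, C8-C2 forms and N7-C5 forms. C8-N9 drops to a single bond, and C2-C5 drops to a single bond. As drawn, from left to right, this step is a 1,3-dipolar cycloaddition of an azomethine imine to an alkene. The transition state between the two ends has the endo shape.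

How high is that saddle point? Which kind of energy is being quoted, and from which starting point is it counted?

Unless something else is named, barriers are counted from the separated molecules and given in electronic energy, in the gas phase, at ωB97M-V/def2-TZVP//B3LYP-D3(BJ)/def2-SVP. On that convention, the calculation gives a barrier of 10.4 kcal/mol above the separated molecules, in electronic energy at ωB97M-V/def2-TZVP//B3LYP-D3(BJ)/def2-SVP in the gas phase.

Now walk through the kinds of energy, one at a time. Zero-point energy comes next, and the step has a barrier of 12.1 kcal/mol above the separated molecules, in electronic energy with zero-point energy at ωB97M-V/def2-TZVP//B3LYP-D3(BJ)/def2-SVP in the gas phase. Enthalpy brings a barrier of 11.3 kcal/mol above the separated molecules, in enthalpy at ωB97M-V/def2-TZVP//B3LYP-D3(BJ)/def2-SVP in the gas phase. Free energy then gives the same saddle point a barrier of 25.7 kcal/mol above the separated molecules, in free energy (harmonic, 1 atm) at ωB97M-V/def2-TZVP//B3LYP-D3(BJ)/def2-SVP in the gas phase.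

The treatment of low modes after Grimme places the entropy of each vibration between that of a harmonic oscillator and that of a free rotor, nearer the rotor the softer the vibration, and it leaves zero-point energy and enthalpy harmonic. With that treatment, the step has a barrier of 26.1 kcal/mol above the separated molecules, in free energy (low modes after Grimme, 1 atm) at ωB97M-V/def2-TZVP//B3LYP-D3(BJ)/def2-SVP in the gas phase.

The standard state is the next thing to change. The harmonic treatment then shows a barrier of 23.8 kcal/mol above the separated molecules, in free energy (harmonic, 1 M) at ωB97M-V/def2-TZVP//B3LYP-D3(BJ)/def2-SVP in the gas phase. The low-mode treatment shows a barrier of 24.2 kcal/mol above the separated molecules, in free energy (low modes after Grimme, 1 M) at ωB97M-V/def2-TZVP//B3LYP-D3(BJ)/def2-SVP in the gas phase.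

From where is the barrier counted? The two partners also form a complex, and that minimum is a second zero. Counted from it, the step has a barrier of 18.8 kcal/mol above the complex of the two partners, in electronic energy at ωB97M-V/def2-TZVP//B3LYP-D3(BJ)/def2-SVP in the gas phase. The free energy of the low-mode treatment shows a barrier of 21.2 kcal/mol above the complex of the two partners, in free energy (low modes after Grimme, 1 atm) at ωB97M-V/def2-TZVP//B3LYP-D3(BJ)/def2-SVP in the gas phase.

How far apart do the two zeros lie in the geometry-level energies? Counted from the complex of the two partners the barrier in electronic energy at B3LYP-D3(BJ)/def2-SVP in the gas phase is 10.6 kcal/mol higher than counted from the separated molecules. The depth of the complex is no sharp number here: in a double-zeta basis close partners borrow each other's basis functions, and that lowers both the complex and the transition state by a few kcal/mol against the separated molecules.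

Where does the step lead? The step has a reaction energy that comes to -32.1 kcal/mol between the minima at the two ends of the path, in electronic energy at B3LYP-D3(BJ)/def2-SVP in the gas phase. The step shows a reaction energy that comes to -37.3 kcal/mol between the minima at the two ends of the path, in electronic energy at ωB97M-V/def2-TZVP//B3LYP-D3(BJ)/def2-SVP in the gas phase.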